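`C[CH:6]=[N+:8]=[N-:4].FC(F)[C:3]#[CH:7]`

Five atoms, C6, N8, N4, C3 and C7, make up the ring in which the bonds change in this reaction: `C[CH:6]=[N+:8]=[N-:4].FC(F)[C:3]#[CH:7]>>C[C@@H:6]1[N:8]=[N:4][C:3](C(F)F)=[CH:7]1`. One molecule is diazoethane, a chain of C6, N8 and N4. C6 carries a methyl group and a hydrogen and is double-bonded to N8; N8 bears a formal plus charge, and the end atom N4 a formal minus charge. The other molecule is an alkyne with its triple bond between C3 and C7. C7 carries a hydrogen, and C3 carries a difluoromethyl group. The new bond C6-C7 forms between the carbon with the methyl group and the alkyne carbon with the hydrogen, and the new bond N4-C3 forms between the end nitrogen and the carbon with the difluoromethyl group. In the same step C6-N8 drops to a single bond and C7-C3 drops to a double bond. The product is a five-membered ring with no formal charges, and C6 is now its one saturated carbon. We have computed 48 reactions of this reaction's class ourselves and counted them into a card (the numbers of one class's reactions, counted together); as drawn, each of them is a 1,3-dipolar cycloaddition of a diazo compound to an alkyne; all of them pair a diazo compound with a terminal alkyne; of each the card counts the path that bonds the substituted carbon of the alkyne to the nitrogen end of the dipole. From member to member of the card the group on the diazo carbon and the group on the triple bond change; as drawn they differ in nothing else. Measured from the separated molecules, every barrier here is an electronic energy at ωB97M-V/def2-TZVP//B3LYP-D3(BJ)/def2-SVP in the gas phase. Half of the card's barriers lie under 15.1 kcal/mol, half over it; the middle eight tenths reach from 11.1 kcal/mol to 18.4 kcal/mol. For a member left out, the estimate by the others' median lies 2.2 kcal/mol from its calculated barrier on the mean; it comes within two kcal/mol for 44% of the members. This reaction's own estimate, made without it, is 15.2 kcal/mol. The calculation on this reaction itself puts the barrier at 10.1 kcal/mol. Against the card's middle eight tenths this barrier lies under the span's lower end. The estimate is 5.1 kcal/mol too high; this miss is larger than the card's mean error, 2.2 kcal/mol. At the saddle point, C6-C7: between 2.15 Å and 2.25 Å in eight of ten of the card's reactions, 2.21 Å by the card's estimate, 2.23 Å in the calculation; N4-C3: between 2.30 Å and 2.54 Å in eight of ten of the card's reactions, 2.38 Å by the card's estimate, 2.40 Å in the calculation.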